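`c1ccc(-c2ccc(cc2)-c2nc(c(s2)-c2oc([NH:2][CH:6]3[CH2:3][CH2:4][CH2:5][CH2:7][CH2:1]3)nn2)C)cc1`

A secondary amine nitrogen, N2, stands on C6 of the cyclohexane ring and links it to an oxadiazole ring. That oxadiazole is bonded directly to a thiazole ring, which carries a methyl group on one carbon and a biphenyl group on another. The whole chain of aromatic rings therefore hangs from the cyclohexane through the lone bond N2-C6, as the drawing sets out: `c1ccc(-c2ccc(cc2)-c2nc(c(s2)-c2oc([NH:2][CH:6]3[CH2:3][CH2:4][CH2:5][CH2:7][CH2:1]3)nn2)C)cc1`. Within the cyclohexane, C6 holds the sole substituent and one hydrogen, while C3, C4, C5, C7 and C1 are plain methylene carbons.

No bond forms or breaks: this is a cyclohexane ring leaving its chair. The moving part runs from C6 through C3, C4, C5 and C7 to C1, and C1 is bonded back to C6; the amine nitrogen and the aromatic groups lie outside that part. The neural network potential OrbMol v2 supplied both geometries and energies.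

The drawing leaves several matters open. Which way does N2 point from C6 at the start? What shape does the ring hold at each end of the step? How far does its pucker change along the path? What does the passage cost in each direction, and does the path go on to the other chair?

The chair is the one in which N2 on C6 is equatorial. A chair stands at the start and a twist-boat at the end. In the chair the total pucker of the ring is 0.57 Å, at the transition state 0.59 Å, in the twist-boat 0.79 Å. The potential mimics ωB97M-V/def2-TZVPD. The energies follow in the order of the path. Gas-phase electronic energy is meant, counted from the starting form. The step requires a climb of 11.2 kcal/mol to the saddle point. The barrier comes from a single starting conformer. The end lies 5.9 kcal/mol above the start. The twist-boat is held by a barrier of 5.3 kcal/mol for the way back. The other chair lies beyond this step and was not computed.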